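How high is the barrier of `C=[C:9]=[O:5].C[C:1](C)=[C:3]=O>>C=[C:9]1[O:5][C:3](=O)[C:1]1(C)C`, and how far does that number differ from one level of theory to the next?

C1-C9 has to be made between the carbon that carries the two methyl groups in `C[C:1](C)=[C:3]=O` and the central carbon of `C=[C:9]=[O:5]`. C3-O5 has to be made between the central carbon of `C[C:1](C)=[C:3]=O` and the oxygen of `C=[C:9]=[O:5]`. C1-C3 drops to a single bond, and C9-O5 drops to a single bond. The atoms C1, C3, O5 and C9 then make up the four-membered ring of `C=[C:9]1[O:5][C:3](=O)[C:1]1(C)C`, with the methylene end on C9, a carbonyl oxygen on C3 and both methyl groups on C1. As drawn, from left to right, this step is a [2+2] cycloaddition of two ketenes to a 4-alkylidene beta-lactone (the diketene type).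

The saddle point and the minima on both sides were optimised at B3LYP-D3(BJ)/def2-SVP, and every other level here is a single point on those geometries. Two questions stay open. What barrier and what reaction energy does each level assign to this step? How far does each barrier lie from the value at the geometry's own level? What follows is electronic energy at B3LYP-D3(BJ)/def2-SVP in the gas phase wherever nothing else is named, with each barrier counted from the separated molecules.

The geometry's own level yields a 17.8 kcal/mol barrier in electronic energy above the separated molecules at B3LYP-D3(BJ)/def2-SVP in the gas phase. The first single point on these geometries comes out as a 16.5 kcal/mol barrier in electronic energy above the separated molecules at B3LYP-D3(BJ)/6-31G(d)//B3LYP-D3(BJ)/def2-SVP in the gas phase. The second single point returns a 19.7 kcal/mol barrier in electronic energy above the separated molecules at B3LYP-D3(BJ)/def2-TZVP//B3LYP-D3(BJ)/def2-SVP in the gas phase. Two further levels remain, each with a functional of its own. The third single point brings a 17.5 kcal/mol barrier in electronic energy above the separated molecules at M06-2X/6-31G(d)//B3LYP-D3(BJ)/def2-SVP in the gas phase. The series closes with an 18.2 kcal/mol barrier in electronic energy above the separated molecules at ωB97M-V/def2-TZVP//B3LYP-D3(BJ)/def2-SVP in the gas phase.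

What does each level say of the whole step, from the two separate reactants to `C=C1OC(=O)C1(C)C`? The geometry's own level yields a reaction energy of -30.6 kcal/mol in electronic energy between the separate, relaxed molecules of the two sides at B3LYP-D3(BJ)/def2-SVP in the gas phase. The first single point comes out as a reaction energy of -31.9 kcal/mol in electronic energy between the separate, relaxed molecules of the two sides at B3LYP-D3(BJ)/6-31G(d)//B3LYP-D3(BJ)/def2-SVP in the gas phase. The second returns a reaction energy of -24.4 kcal/mol in electronic energy between the separate, relaxed molecules of the two sides at B3LYP-D3(BJ)/def2-TZVP//B3LYP-D3(BJ)/def2-SVP in the gas phase. The third brings a reaction energy of -35.6 kcal/mol in electronic energy between the separate, relaxed molecules of the two sides at M06-2X/6-31G(d)//B3LYP-D3(BJ)/def2-SVP in the gas phase. The series closes with a reaction energy of -31.4 kcal/mol in electronic energy between the separate, relaxed molecules of the two sides at ωB97M-V/def2-TZVP//B3LYP-D3(BJ)/def2-SVP in the gas phase.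

That leaves the shift of the barrier at each single point, taken in the same order. Going from B3LYP-D3(BJ)/def2-SVP to B3LYP-D3(BJ)/6-31G(d)//B3LYP-D3(BJ)/def2-SVP, in electronic energy in the gas phase, lowers the barrier, counted from the separated molecules, by 1.3 kcal/mol. Next, going from B3LYP-D3(BJ)/def2-SVP to B3LYP-D3(BJ)/def2-TZVP//B3LYP-D3(BJ)/def2-SVP, in electronic energy in the gas phase, raises the barrier, counted from the separated molecules, by 1.9 kcal/mol. Then, going from B3LYP-D3(BJ)/def2-SVP to M06-2X/6-31G(d)//B3LYP-D3(BJ)/def2-SVP, in electronic energy in the gas phase, moves the barrier, counted from the separated molecules, by 0.3 kcal/mol, which counts as about the same. Finally, going from B3LYP-D3(BJ)/def2-SVP to ωB97M-V/def2-TZVP//B3LYP-D3(BJ)/def2-SVP, in electronic energy in the gas phase, moves the barrier, counted from the separated molecules, by 0.4 kcal/mol, which counts as about the same.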